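Two bonds are at issue in `C[SiH2:1][CH2:7]/[CH:5]=[CH:3]/C(F)(F)F>>C[SiH2:1][C@@H:3](C(F)(F)F)[CH:5]=[CH2:7]`: Si1-C3 and Si1-C7. As drawn, from left to right, this step is a 1,3-silyl shift of an allylsilane. The reactant is an open-chain silane. Its silicon, Si1, carries a methyl group and two hydrogens and is bonded to the methylene carbon C7. C7 is bonded to C5, and C5 is joined by a double bond to C3, which bears one hydrogen and the trifluoromethyl group; C7 and that group stand trans across the double bond. The product is also an open-chain silane. On the product side, Si1-C3 is the new bond and Si1-C7 is lost. C7-C5 rises to a double bond, and C5-C3 drops to a single bond. C7 is now the methylene end of a vinyl group. C3 bears four different groups, silyl, trifluoromethyl, vinyl and hydrogen, and is drawn as a stereocentre with one defined configuration. All energies are electronic energies in the gas phase; a reaction energy is the difference between the reactant and the product, each at its lowest located minimum; the two levels differ in how the energy is computed, not in the structures: the geometries are those of B3LYP-D3(BJ)/def2-SVP. The reaction energy of this step is 2.5 kcal/mol at B3LYP/def2-SVP, 1.2 kcal/mol at B3LYP-D3(BJ)/def2-SVP: the reaction energy shifts by -1.3 kcal/mol. Over 227 counted steps of this class, the same change of level shifts the reaction energy by -2.0 kcal/mol in the median, by -2.8 kcal/mol to -0.7 kcal/mol in eight of ten; among those counted, this step lies inside that span. On a further step of the class, the reaction energy at B3LYP-D3(BJ)/def2-SVP is estimated as the one at B3LYP/def2-SVP less 2.0 kcal/mol, give or take 1.3 kcal/mol (how far that span reaches from its median); it is the shift's spread that the margin measures: how near either level comes to the true value is another matter. On this step: 2.5 kcal/mol less 2.0 kcal/mol gives 0.5 kcal/mol; the calculation at B3LYP-D3(BJ)/def2-SVP has 1.2 kcal/mol, 0.7 kcal/mol away, inside the margin.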